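What actually happens, bond by bond, when these two molecules meet?

Good question; let us begin with the drawing itself, `O=C(C(F)(F)F)[C:3]#[N+:5][S-:4].CN(C)[C:1]#[N:6]>>CN(C)[c:1]1[s:4][n:5][c:3](C(=O)C(F)(F)F)[n:6]1`. On the left-hand molecule, C3 carries a carbonyl group, and that carbonyl group in turn bears a trifluoromethyl group. C3 is triple-bonded to N5, N5 holds the formal positive charge, and S4, joined to N5, holds the formal negative charge. In the partner, C1 carries a dimethylamino group and is triple-bonded to N6. So each partner brings a carbon atom with a substituent on it, and that carbon is tied by a triple bond to a nitrogen atom.

Now read across the arrow. Every atom of both partners reappears on the right, and nothing leaves. Two bonds form, C3-N6 and S4-C1. The molecule on the right holds a five-membered ring with one sulfur atom, two nitrogen atoms and two carbon atoms. Walking round it from S4 we pass N5, C3, N6 and C1, and back to S4. The carbonyl group stays on C3 and the dimethylamino group stays on C1, both outside the ring.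

The step drawn here, read from left to right, is a 1,3-dipolar cycloaddition of a nitrile sulfide to a nitrile.

The drawing leaves two matters open: the place of the transition state on the path, and the sequence in which C3-N6 and S4-C1 change. To follow the path we need two conventions. Barriers are counted from the complex of the two partners; unless something else is named they are given in electronic energy, in the gas phase, at B3LYP-D3(BJ)/def2-SVP. As for the bonds, the bond orders are of Wiberg's kind, in the IAO basis and the charges are IAO charges.

Where on the path does the transition state lie? The transition state comes at 24% of the stretch of the path in which the bonds change. How high does it stand? The calculation gives a barrier of 11.2 kcal/mol in electronic energy above the complex of the two partners at B3LYP-D3(BJ)/def2-SVP in the gas phase. Beside it stands a barrier of 12.6 kcal/mol in electronic energy above the complex of the two partners at ωB97M-V/def2-TZVP//B3LYP-D3(BJ)/def2-SVP in the gas phase.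

The atoms to watch are C3 with N6 and S4 with C1. 25% into the stretch of the path in which the bonds change, the electronic energy at B3LYP-D3(BJ)/def2-SVP in the gas phase stands at 11.2 kcal/mol above the complex of the two partners; C3-N6 is 1.91 Å long (bond order 0.39), S4-C1 is 3.10 Å long (0.10).

Do the two new bonds change together or one after the other? Along the path S4-C1 lags behind C3-N6.

Now return to the same four atoms, C3, N6, S4 and C1. 97% into the stretch of the path in which the bonds change, the electronic energy at B3LYP-D3(BJ)/def2-SVP in the gas phase stands at 34.4 kcal/mol below the complex of the two partners; C3-N6 is 1.38 Å long (bond order 1.20), S4-C1 is 1.93 Å long (0.97). At 97% of that stretch the path is not yet at its end: the energy there lies 17.3 kcal/mol above the minimum at the product end of the path. The step has a reaction energy of -51.7 kcal/mol in electronic energy between the minima at the two ends of the path at B3LYP-D3(BJ)/def2-SVP in the gas phase. B3LYP-D3(BJ)/def2-SVP puts this step's reaction energy too high: on the same geometries ωB97M-V/def2-TZVP gives -61.6 kcal/mol.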